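`COC(=O)[C:1](C)=[N+:2]=[N-:6].C[C:5]#[C:3]Br>>COC(=O)[C@:1]1(C)[N:2]=[N:6][C:3](Br)=[C:5]1C`

`CC[C:1](C)=[N+:2]=[N-:6].C[C:5]#[C:3]Br>>CC[C@@:1]1(C)[N:2]=[N:6][C:3](Br)=[C:5]1C`

As drawn, from left to right, either reaction is a 1,3-dipolar cycloaddition of a diazo compound to an alkyne.

The single change between the two structures is the group on C1: a methoxycarbonyl group in the methoxycarbonyl member, an ethyl group in the ethyl member. This group sits directly on an atom that gains a bond. C1 also carries a methyl group and is the carbon of the diazo unit, a chain C1, N2, N6 in which N2 bears a formal positive charge and N6 a formal negative charge. The partner in both members is the same alkyne, with a triple bond C5-C3, a methyl group on C5 and a bromine atom on C3. In both reactions two bonds form: C1-C5 and N6-C3. C1-N2, a double bond in the diazo compound, is a single bond in the product, and C5-C3 is a double bond there. No bond is drawn as broken. Each product is a neutral ring of five atoms, C1, N2, N6, C3 and C5, with a double bond N2-N6. C1 is now a ring carbon that holds the methyl group and the varied group; C3 keeps the bromine atom and C5 its methyl group.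

Either member's barrier starts from the separated molecules; each structure is optimised at B3LYP-D3(BJ)/def2-SVP, and the harmonic frequencies are computed on it at the same level; gaps of 1.0 kcal/mol or less are left uncalled; every barrier below is computed at B3LYP-D3(BJ)/def2-SVP in the gas phase; a free energy here means 298.15 K and an ideal gas at 1 atm for every molecule; two freely moving molecules have become one body at the saddle point, which trades translation and rotation for vibration, and the free energy counts this trade where the electronic energy does not. The methoxycarbonyl member's barrier stands at 14.6 kcal/mol and the ethyl member's at 10.2 kcal/mol in electronic energy; between the two lies a gap of 4.4 kcal/mol, the ethyl member being the lower. The methoxycarbonyl member comes to a barrier of 27.7 kcal/mol in free energy, the ethyl member to one of 23.3 kcal/mol: the two lie 4.4 kcal/mol apart, and the ethyl member has the lower barrier. Between electronic energy and free energy the two barriers move by +13.1 kcal/mol (the methoxycarbonyl member) and +13.1 kcal/mol (the ethyl member): taken as the ethyl member's barrier less the methoxycarbonyl member's, the gap is -4.4 kcal/mol before the change and after, no move to the tenth. Across 327 counted pairs of 313 reactions in this class, barriers move by 12.8 kcal/mol in the median, gaps by 0.6 kcal/mol, each taken without its sign; in eight of ten pairs the gap moves by 1.1 kcal/mol at most; the order that is called in electronic energy, in 226 pairs, stands in free energy in 196, is turned round in none and is too close to call in 30; this pair is among those counted. Where a further pair of the class comes in, carry the gap over from electronic energy to free energy unchanged and allow 1.1 kcal/mol, which covers eight cases of ten; against a gap's 0.6 kcal/mol, a barrier's own median move is 12.8 kcal/mol: twice as much or more; these numbers are on the change of the kind of energy alone, not on how true the harmonic treatment is. This pair's own move of the gap, 0.0 kcal/mol, lies within the 1.1 kcal/mol of eight in ten; and the order stands: the lower barrier is the ethyl member's in electronic energy and in free energy.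

How often such an estimate holds was counted on some computed cases of the class; for further cases it may hold less often.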